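Exam question: in the reaction `[CH:2]#[N+:6][NH-:9].CC[C:7](C(=O)OC)=[CH2:5]>>CC[C@@:7]1(C(=O)OC)[NH:9][N:6]=[CH:2][CH2:5]1`, which groups sit at the reacting atoms, and which bonds between which labelled atoms change?

The step drawn here, read from left to right, is a 1,3-dipolar cycloaddition of a nitrile imine to an alkene.

In `[CH:2]#[N+:6][NH-:9]` the three reacting atoms run C2, N6, N9. C2 is a terminal carbon that bears one hydrogen and is triply bonded to N6. N6 carries the formal positive charge and bears no hydrogen; a single bond joins it to N9, which carries the formal negative charge and one hydrogen. Neither end of the nitrile imine bears a carbon substituent. In `[CH2:5]=[C:7](CC)C(=O)OC` the double bond runs between C5 and C7. C5 is a methylene end with two hydrogens and no other group. C7 bears no hydrogen: it holds an ethyl group and a methyl ester group, the latter attached through its carbonyl carbon, and both substituents of the alkene therefore sit on this one carbon.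

Two bonds form. C2-C5 joins the carbon end of the nitrile imine to the methylene end of the alkene, and N9-C7 joins the nitrogen end to the carbon that holds the ethyl and ester groups. C5-C7 drops to a single bond, and C2-N6 drops from a triple to a double bond. N6-N9 is drawn as a single bond on both sides. At the saddle point the reacting atoms form a ring of five atoms, and the ester's carbonyl group lies s-cis to the reacting C5-C7 double bond.

The product `CC[C@:7]1(C(=O)OC)[CH2:5][CH:2]=[N:6][NH:9]1` is a neutral five-membered ring with two nitrogens side by side, and its new carbon-nitrogen double bond is C2-N6. C7 is now a stereocentre that bears the ethyl group, the ester group, N9 and C5.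

Counted from the complex of the two partners: electronic energies, gas phase, geometries from B3LYP-D3(BJ)/def2-SVP throughout. Counted from the separated molecules this step's barrier at B3LYP/def2-SVP is 6.6 kcal/mol: the two first bind to a complex 4.6 kcal/mol below them, and it is from that complex that the climb to the saddle point starts; so the barriers here count from it. One caution: in a basis of this size each partner borrows the other's basis functions once the two are close, which lowers the complex and the transition state by a few kcal/mol against the separated molecules (basis-set superposition).

This step's barrier is 11.2 kcal/mol at B3LYP/def2-SVP and 8.8 kcal/mol at B3LYP-D3(BJ)/def2-SVP: it moves by -2.4 kcal/mol. Its class, 285 steps computed alike, has a median of -2.2 kcal/mol for that change, with eight of ten from -3.2 kcal/mol to -1.2 kcal/mol: this step lies inside that span. The barrier at B3LYP/def2-SVP with the class's median added came within 1.0 kcal/mol of the barrier at B3LYP-D3(BJ)/def2-SVP in eight of ten or more of these steps: allow for as much on a next step of the class. This step's own sum, 9.0 kcal/mol, misses its barrier at B3LYP-D3(BJ)/def2-SVP by 0.2 kcal/mol: within the allowance; with nothing added the two barriers lie 2.4 kcal/mol apart; this step is one of the 285 steps counted.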